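Put yourself in the seat of someone who sees only the drawn structures. The forecaster thought at once of a four-centre insertion of the alkene into a carbon-carbon single bond of the aldehyde. Before we go on with that reasoning, read the drawings yourself. The reactants are `C[CH:8]=[CH2:4]` and `C[CH2:3][CH:2]=O`, and the product is the single molecule `C[C@@H:8]([CH2:4][CH:2]=O)[CH2:3]C`. What has to change between these pictures? C3-C8 forms, C2-C4 forms, and C3-C2 breaks. The four reacting atoms make up a ring of four at the transition state. The aldehyde group is drawn the same on both sides.

Now back to the reasoning. The forecaster reasoned that nothing catalyses this exchange and that charge separation would give it scant help. It reasoned that a saturated single bond would have to be given up in the same moment as the double bond is consumed. The forecaster argued that a four-atom exchange of this kind should gain nothing from cyclic delocalisation, so the barrier was expected to be very high. The forecaster thought that the methyl group on the inner alkene carbon and the carbonyl group might help a bit, but it expected no real relief for the barrier from them.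

And the look of the transition state? The forecaster reasoned that the product should lie below the reactants, since two single bonds would replace one single and one double bond. It judged the barrier to be large against that driving force, so the transition state was expected to be central. The forecaster expected the new bond from the aldehyde carbon to the terminal alkene carbon to be somewhat shorter than the breaking one. The breaking bond, it thought, would be stretched well beyond a normal single bond.

Now to what the calculation gives, geometry first. The saddle point shows lengths of 2.40 Å for C3-C8 and 1.66 Å for C2-C4 and 1.94 Å for C3-C2 at the transition state. How are bond orders and charges meant in what comes next? Here the charges are IAO charges and the bond orders are of Wiberg's kind, in the IAO basis, at B3LYP-D3(BJ)/def2-SVP on the data set's geometries. On the two new bonds: the bond order of C2-C4 at the transition state, 0.72, is larger than that of C3-C8, 0.25. For the bond that breaks, the calculation gives C3-C2 with a bond order of 0.54 at the transition state, and for the former double bond it gives C8-C4 with a bond order of 1.19. On how far each has changed: C2-C4 stands at 71% of its change in bond order, and C3-C8 stands at 25% of its change in bond order. For the third bond, C3-C2 stands at 46% of its change in bond order. Over the set, on average the three forming and breaking bonds stand at 48% of their change in bond order. Where does the charge sit in the ring? The calculation puts -0.31 e on C3 and 0.21 e on C2, with -0.30 e on C4 and 0.02 e on C8.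

Now you need energies, and with them a convention: unless something else is named, an energy here is an electronic energy at B3LYP-D3/TZVP in the gas phase, and a barrier is counted from the separate reactants, each as the data set optimised it on its own. The saddle point and the energies, at B3LYP-D3/TZVP, come from the RGD1 data set, which assigned the saddle point to this reaction with a trained classifier and reports no path followed from it at a DFT level; ours, on the data set's geometries, are the bond orders and charges, at B3LYP-D3(BJ)/def2-SVP. How high is the climb? The calculation gives a barrier of 66.6 kcal/mol in electronic energy at B3LYP-D3/TZVP in the gas phase (above the separate reactants, each as the data set optimised it on its own). Between the two sides it gives a -20.3 kcal/mol reaction energy in electronic energy at B3LYP-D3/TZVP in the gas phase (between the molecules of the two sides, each as the data set optimised it on its own). For the way back it gives a reverse barrier of 87.0 kcal/mol in electronic energy at B3LYP-D3/TZVP in the gas phase (above the product as the data set optimised it on its own).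

That leaves the verdicts, item by item. On the barrier: the blind forecast of 72.0 kcal/mol for the barrier in electronic energy at B3LYP-D3/TZVP in the gas phase (above the separate reactants, each as the data set optimised it on its own) was 5.4 kcal/mol too high. On the new bond at the aldehyde carbon: the blind forecast of 2.10 Å for C2-C4 at the transition state was 0.44 Å too long. On the breaking bond: the forecast of 2.25 Å for C3-C2 was 0.31 Å too long. On the position of the transition state: the blind forecast that the transition state would be central holds: the transition state is central.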